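In `C/[N+:3]([CH2-:8])=[CH:5]/C#N.C[C:7](C#N)=[CH2:4]>>C[N:3]1[CH2:8][CH2:4][C@@:7](C)(C#N)[C@@H:5]1C#N`, a cyano group stands on each of C5 and C7, and a methyl group on each of N3 and C7. The step drawn here, read from left to right, is a 1,3-dipolar cycloaddition of an azomethine ylide to an alkene. The ylide `[CH2-:8]/[N+:3](C)=[CH:5]\C#N` has a formal positive charge on N3 and a formal negative charge on C8, a methylene end; N3 is doubly bonded to C5, which carries one hydrogen besides its cyano group. The alkene `[CH2:4]=[C:7](C)C#N` has its double bond between C7, which carries no hydrogen, and C4, a methylene end. The product `C[N:3]1[CH2:8][CH2:4][C@@:7](C)(C#N)[C@@H:5]1C#N` is an uncharged pyrrolidine, a saturated five-membered ring with N3 as its one heteroatom. Two new bonds appear on the product side: C5-C7 forms between the two cyano-bearing carbons, and C8-C4 forms between the two methylene ends. C7-C4 drops to a single bond, and the carbon-nitrogen double bond of the ylide is drawn as a single bond in the product; both formal charges are gone. C7 has four carbon neighbours in the product, and the two cyano groups stand on adjacent ring atoms. C5 and C7 are drawn as stereocentres with defined configurations. By reaction energy is meant the difference between the separate, relaxed molecules of the two sides; electronic energies in the gas phase are used throughout; one set of geometries, optimised at B3LYP-D3(BJ)/def2-SVP, serves both levels. The reaction energy of this step is -55.7 kcal/mol at M06-2X/def2-TZVP, -60.3 kcal/mol at ωB97M-V/def2-TZVP: the reaction energy shifts by -4.6 kcal/mol. Over 449 counted steps of this class, the shift has a median of -4.5 kcal/mol, eight of ten from -5.3 kcal/mol to -3.6 kcal/mol; among those counted, this step lies inside that span. With a further step of this class in hand, the reaction energy at ωB97M-V/def2-TZVP is estimated as the one at M06-2X/def2-TZVP less 4.5 kcal/mol, usually to within 0.9 kcal/mol, that span's farthest reach from its median; the margin tells how well the one level can stand in for the other in this class, not how accurate either is. Worked on this step, -55.7 kcal/mol less 4.5 kcal/mol makes -60.2 kcal/mol; the calculation at ωB97M-V/def2-TZVP has -60.3 kcal/mol; the difference, 0.1 kcal/mol, is inside the margin.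

How often such an estimate holds was counted on some computed cases of the class; for further cases it may hold less often.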